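I start with what is drawn. The methoxy member runs as `C/[N+:8]([CH2-:9])=[CH:2]/[C:5](C)=[O:6].CO[C:4]#[CH:1]>>CO[C:4]1=[CH:1][C@H:2]([C:5](C)=[O:6])[N:8](C)[CH2:9]1`. The ylide is `[CH2-:9]/[N+:8](C)=[CH:2]\[C:5](C)=[O:6]`: an acetyl group sits on C2, a methyl group sits on N8, and C9 is a bare methylene end. The alkyne is `[CH:1]#[C:4]OC`: C1 carries a hydrogen, and C4 carries the methoxy group. In the ethyl member the alkyne is `[CH:1]#[C:4]CC`, with an ethyl group on C4. The ylide stays the same. Two bonds form, C2-C1 and C9-C4. The alkyne bond C1-C4 ends up as a double bond, and the ylide bond C2-N8 ends up as a single bond. The product `CO[C:4]1=[CH:1][C@H:2]([C:5](C)=[O:6])[N:8](C)[CH2:9]1` has a five-membered ring. So the one change stands directly on a reacting atom, and that atom is C4.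

What would a forecaster make of that? The forecaster reasoned that the acetyl group would make C2 electrophilic and keep the negative charge on C9, which is probably mistaken, since the acetyl group draws that charge toward C2 and its own oxygen. It reasoned that a methoxy group on C4 would push electron density onto C1 and leave C4 electron-poor. The forecaster judged that both new bonds would then be electronically matched. It thought that an ethyl group would leave the alkyne essentially unpolarized. The forecaster expected the methoxy member to have the lower barrier, and it guessed a moderate gap.

For the energies, unless something else is named, an energy here is an electronic energy at ωB97M-V/def2-TZVP on geometries from B3LYP-D3(BJ)/def2-SVP in the gas phase, and a barrier is counted from the separated molecules. The blind forecast that the methoxy member would have the lower barrier holds: the barrier in electronic energy above the separated molecules at ωB97M-V/def2-TZVP//B3LYP-D3(BJ)/def2-SVP in the gas phase for the methoxy member, 5.7 kcal/mol, is lower than that for the ethyl member, 7.5 kcal/mol. On the size of the gap, the blind forecast of 3.0 kcal/mol for the gap by which the methoxy member would lie below the other, both barriers taken in electronic energy above the separated molecules at ωB97M-V/def2-TZVP//B3LYP-D3(BJ)/def2-SVP in the gas phase, came out 1.2 kcal/mol too large, which counts as a hit. Now I commit to the plain figure: the barrier in electronic energy above the separated molecules at ωB97M-V/def2-TZVP//B3LYP-D3(BJ)/def2-SVP in the gas phase of the ethyl member lies 1.8 kcal/mol above that of the methoxy member. I check the pair again with the method of the geometries: the barrier in electronic energy above the separated molecules at B3LYP-D3(BJ)/def2-SVP in the gas phase for the ethyl member, 4.4 kcal/mol, is higher than that for the methoxy member, 2.7 kcal/mol.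

What do the two saddle points look like? I begin at the changed atom. The bond to ask about is C9-C4, and its partner C2-C1 comes along with it. One saddle point shows C2-C1 at 2.66 Å and C9-C4 at 2.26 Å at the transition state of the methoxy member. The other shows C2-C1 at 2.50 Å and C9-C4 at 2.28 Å at the transition state of the ethyl member. By bond order is meant the Wiberg bond order in the IAO basis, at B3LYP-D3(BJ)/def2-SVP. The two members are about the same in the C9-C4 distance, the share of its change in bond order that C2-C1 has made and the share of its change in bond order that C9-C4 has made, all at the transition state. The transition state is early in both members.

I jump to the end of the step. For the two products, the reaction energy in electronic energy between the separate, relaxed molecules of the two sides at ωB97M-V/def2-TZVP//B3LYP-D3(BJ)/def2-SVP in the gas phase for the ethyl member, -71.0 kcal/mol, is higher than that for the methoxy member, -82.5 kcal/mol.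

I go back to the one distance still open, and that is C2-C1. C2-C1 at the transition state of the ethyl member, 2.50 Å, is shorter than that bond at the transition state of the methoxy member, 2.66 Å. Does the C2-C1 distance go along with the barrier here?

In this pair the lower barrier in electronic energy above the separated molecules at ωB97M-V/def2-TZVP//B3LYP-D3(BJ)/def2-SVP in the gas phase goes with the longer C2-C1 distance at the transition state.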